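Question: for the rearrangement `C/[C:4](=[CH:7]\N)[CH:8](C)[CH:1]=O>>C[C:4]1([CH:1]=O)[CH:7](N)[CH:8]1C`, say from the structures which bonds change, then follow the path and give the place of the transition state, the sequence of the bond changes and the height of the barrier.

The reactant `C/[C:4](=[CH:7]\N)[CH:8](C)[CH:1]=O` is an open chain. C4 carries a methyl group and is joined by a double bond to C7, which bears the amino group. C4 is also joined to C8, and C8 carries a methyl group and the formyl carbon C1. In the product `C[CH:8]1[CH:7](N)[C:4]1(C)[CH:1]=O` the atoms C4, C7 and C8 make up a three-membered ring, and the formyl group stands on C4. Reading the two drawings side by side gives the list of changes. C8-C7 forms. C4-C1 forms. C8-C1 breaks. C4-C7 drops to a single bond. The formyl group thus moves from one carbon to its neighbour while the ring closes, and the reacting atoms C1, C4, C7 and C8 form a ring of four atoms at the transition state.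

What would one expect from the structures alone? The forecaster pictured a formyl group that bridges C8 and C4, with the nitrogen lone pair pushing through C7 to compensate. It reasoned that such a bridged migration would separate charge, and that this should be costly with no solvent around it. The forecaster argued that the formyl carbon could lean toward C4 while still bonded to C8, so that C4-C1 should change before C8-C1. The ring closure was expected to come at the end, beyond the saddle point, so that the path would run in two stages. The forecaster concluded that a developed bridge with a ring still open should put the transition state midway.

Now to the calculation, with two conventions stated at the outset: unless something else is named, an energy here is an electronic energy at B3LYP-D3(BJ)/def2-SVP in the gas phase, and a barrier is counted from the minimum at the reactant end of the path, and bond orders are Wiberg bond orders in the IAO basis.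

The place to look in the middle of the path is the formyl carbon, which has both C4 and C8 as neighbours there: 50% into the stretch of the path in which the bonds change, the electronic energy at B3LYP-D3(BJ)/def2-SVP in the gas phase stands at 64.4 kcal/mol above the minimum at the reactant end of the path; C8-C7 is 2.12 Å long (bond order 0.30), C4-C1 is 1.57 Å long (0.80), C8-C1 is 1.63 Å long (0.75). Where does the saddle point lie? The calculation finds that the transition state lies at 57% of the stretch of the path in which the bonds change. On its position, the blind forecast that the transition state would be central holds: judged by how far the bond changes have come, the transition state is central.

Next comes the sequence, read from the points at which each bond has come midway. C4-C1 reaches half of its change at 30% of the stretch of the path in which the bonds change. C8-C7 reaches half of its change at 62% of that stretch, and C8-C1 reaches half of its change at 64% of that stretch. For the two bonds of the formyl carbon, the blind forecast that C4-C1 would change before C8-C1 along the path holds: along the path C4-C1 changes before C8-C1. As for the ring closure, along the path C8-C7 lags behind C4-C1. The blind forecast that the path would run in two stages does not hold: the path runs in one stage.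

At the product end the thing to inspect is the new ring and the distance between C8 and the departed formyl carbon: 99% into the stretch of the path in which the bonds change, the electronic energy at B3LYP-D3(BJ)/def2-SVP in the gas phase stands at 31.5 kcal/mol above the minimum at the reactant end of the path; C8-C7 is 1.57 Å long (bond order 0.91), C4-C1 is 1.48 Å long (1.02), C8-C1 is 2.18 Å long (0.12).

The remaining question is the height of the climb. The path has a barrier in electronic energy above the minimum at the reactant end of the path at B3LYP-D3(BJ)/def2-SVP in the gas phase that comes to 65.5 kcal/mol. A single-point energy on the same geometries gives a barrier in electronic energy above the minimum at the reactant end of the path at ωB97M-V/def2-TZVP//B3LYP-D3(BJ)/def2-SVP in the gas phase that comes to 64.8 kcal/mol. Regarding the height, the blind forecast of 42.0 kcal/mol for the barrier in electronic energy above the minimum at the reactant end of the path at B3LYP-D3(BJ)/def2-SVP in the gas phase came out 23.5 kcal/mol too low.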